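What could the forecaster see? I list it. The two drawn structures, the bonds that change, the method and the medium. No geometry, no energy, no bond order. I begin there too.

The reaction is `C=[C:1](/[N:8]=[C:2](\C)N)[N:9](C)N>>C=[C:1]=[N:8][C@@:2](C)(N)[N:9](C)N`. The reactant is `C=[C:1](/[N:8]=[C:2](\C)N)[N:9](C)N` and the product is `C=[C:1]=[N:8][C@@:2](C)(N)[N:9](C)N`. One molecule on each side. I read the bonds off the drawing. N9-C1 breaks. N9-C2 forms. N8 sits between C1 and C2. N9 carries a methyl group and an amino group in both pictures. C2 carries a methyl group and an amino group in both pictures. The reacting atoms N9, C1, N8 and C2 make a ring of four atoms at the saddle point.

Now the forecast. The forecaster reasoned that the reactant is stabilised by conjugation through the core of the molecule. It reasoned that the product gives this conjugation up and pays for a cumulated double bond as well. The product should therefore lie above the reactant, in the forecaster's view. The forecaster argued that a ring of four atoms is an awkward arrangement for a migrating nitrogen. It thought that the nitrogen could not keep good overlap with both carbons at once. The forecaster judged that the neighbouring amino groups would help only a little. From this it expected a high barrier. The forecaster inferred a late transition state, since it expected the product to lie above the reactant. It expected the breaking bond to be stretched a good deal, and it expected the forming bond to be the shorter of the two.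

Now the calculation. I take the geometry at the saddle point before any energy. The calculation gives 1.64 Å for N9-C2 and 1.85 Å for N9-C1 at the transition state. For anything beyond lengths I need a convention: bond orders are Wiberg bond orders in the IAO basis and charges are IAO charges, at B3LYP-D3(BJ)/def2-SVP on the data set's geometries. On the forming bond: N9-C2 has made 77% of its change in bond order at the transition state. On the breaking bond: N9-C1 has made 55% of its change in bond order. The calculation also gives a C2-N8 bond order of 1.00 and a C1-N8 bond order of 1.63.

Next I need energies, and a convention for them: what follows is electronic energy at B3LYP-D3/TZVP in the gas phase wherever nothing else is named, with each barrier counted from the reactant as the data set optimised it on its own. The saddle point and the energies, at B3LYP-D3/TZVP, come from the RGD1 data set, which assigned the saddle point to this reaction with a trained classifier and reports no path followed from it at a DFT level; ours, on the data set's geometries, are the bond orders and charges, at B3LYP-D3(BJ)/def2-SVP. For the climb, the calculation gives a barrier in electronic energy at B3LYP-D3/TZVP in the gas phase (above the reactant as the data set optimised it on its own) that comes to 51.0 kcal/mol. Between the two sides, the calculation gives a reaction energy in electronic energy at B3LYP-D3/TZVP in the gas phase (between the molecules of the two sides, each as the data set optimised it on its own) that comes to 18.7 kcal/mol. For the way back, the calculation gives a 32.3 kcal/mol reverse barrier in electronic energy at B3LYP-D3/TZVP in the gas phase (above the product as the data set optimised it on its own).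

Now I go through the verdicts, one item per step. On the look of the saddle point: the blind forecast that the transition state would be late holds: this is a late transition state. On the barrier: the blind forecast of 40.0 kcal/mol for the barrier in electronic energy at B3LYP-D3/TZVP in the gas phase (above the reactant as the data set optimised it on its own) was 11.0 kcal/mol too low. On the forming bond: the blind forecast of 1.92 Å for N9-C2 at the transition state was 0.28 Å too long. On the breaking bond: the forecast of 2.05 Å for N9-C1 was 0.20 Å too long.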